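`C[Si:5](C)(C)[N:8](c1cccc(C#N)c1)[CH:3]=[O:1]`

Start with the nitrogen, N8, and what hangs on it. N8 carries three groups: a trimethylsilyl group through Si5, a formyl group through C3, and a benzene ring. That ring also carries a cyano group, meta to the ring carbon that holds N8. C3 has one hydrogen and a double bond to O1, which places that oxygen two bonds from N8 and three bonds from Si5. This is a formamide with silicon and an aryl ring on its nitrogen.

The step as drawn is `C[Si:5](C)(C)[N:8](c1cccc(C#N)c1)[CH:3]=[O:1]>>C[Si:5](C)(C)[O:1]/[CH:3]=[N:8]/c1cccc(C#N)c1`.

Read across the arrow. Si5 is bonded to N8 on the left and to O1 on the right, and it keeps its three methyl groups. The ring stays on N8, and the hydrogen stays on C3. The chain of oxygen, carbon and nitrogen keeps its three atoms in the same sequence, but its double bond has changed place: on the left it joins C3 to O1, on the right it joins C3 to N8. In the product, O1 holds silicon on one side and C3 on the other, and N8 holds only the ring and its double bond to C3. So silicon has travelled from one end of that chain to the other. How high is the pass between these two structures?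

No structure was relaxed in a solvent: each number there rests on single points at the gas-phase geometries and is set against the gas phase; energies are electronic, at B3LYP-D3(BJ)/def2-SVP, the barrier counted from the minimum at the reactant end of the path; 0.5 kcal/mol or less counts as about the same.

The calculation finds a barrier of 20.0 kcal/mol in the gas phase for this silyl shift.

The cyano group and the three methyl groups on silicon keep all their bonds in this step.

In acetonitrile the conductor-like model raises the barrier by 0.8 kcal/mol and SMD raises it by 0.3 kcal/mol: the second counts as about the same as in the gas phase.

In toluene the conductor-like model raises the barrier by 0.4 kcal/mol and SMD raises it by 0.2 kcal/mol: both count as about the same as in the gas phase.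

The benzene ring keeps its six carbons and stays bonded to N8 on both sides of the arrow.

Between the two solvents in the conductor-like model the barrier differs by 0.4 kcal/mol, which counts as about the same.

The charges are IAO charges.

The labelled atoms are the silicon Si5, the nitrogen N8, the formyl carbon C3 and the oxygen O1; at them Si5-O1 forms, Si5-N8 breaks, N8-C3 rises to a double bond and C3-O1 drops to a single bond.

The labelled atoms bear about as much charge, whatever its sign, at the transition state as at the reactant end of the path.

Take 100 steps computed alike whose labelled atoms bear about as much charge, signs aside, at the transition state: acetonitrile in the conductor-like model lowers the barrier in 46 of them, leaves it about the same in 36 and raises it in 18; this step is among the 18 with the higher barrier; in SMD acetonitrile leaves this step's barrier about the same.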